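`Cl[C:7]1=[CH:4][CH:9]=[CH:5]C1.C[CH:2]=[O:6]>>C[C@H:2]1[C@@:7]2(Cl)C[C@H:5]([CH:9]=[CH:4]2)[O:6]1`

`C[C:7]1=[CH:4][CH:9]=[CH:5]C1.C[CH:2]=[O:6]>>C[C@@:7]12C[C@@H:5]([CH:9]=[CH:4]1)[O:6][C@@H:2]2C`

As drawn, from left to right, either reaction is a hetero-Diels-Alder reaction of a diene with a heterodienophile.

The single change between the two structures: C7 carries a chlorine atom in the chloro member and a methyl group in the methyl member. Everything else in the drawings is alike. The diene is a five-membered ring with C7-C4 and C9-C5 drawn as double bonds, closed by a methylene carbon between C5 and C7. The partner in both is acetaldehyde, with the carbonyl bond C2-O6 and a methyl group on C2. Two bonds form: C7-C2 and C5-O6. C7-C4, C9-C5 and C2-O6 each drop to a single bond, and C4-C9 rises to a double bond. The changed group sits directly on a reacting atom: C7 is one end of the diene and takes on a new bond. Each product is a bridged bicycle: a six-membered ring of C7, C2, O6, C5, C9 and C4, spanned by the methylene carbon, with the chlorine atom or methyl group on bridgehead C7.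

The geometries come from B3LYP-D3(BJ)/def2-SVP for both levels; no lower barrier is named where the two lie within 1.0 kcal/mol; a barrier means, for both members, the height above the separated molecules; the numbers compared are electronic energies in the gas phase. The members are compared by their exo transition states, and the endo ones are left out.

The barriers at B3LYP-D3(BJ)/def2-SVP are 18.7 kcal/mol for the chloro member and 20.1 kcal/mol for the methyl member: the two lie 1.4 kcal/mol apart, and the chloro member has the lower barrier.

For the chloro member the barrier at ωB97M-V/def2-TZVP is 22.8 kcal/mol, for the methyl member it is 23.6 kcal/mol; the gap, 0.8 kcal/mol, is too close to call.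

Going from B3LYP-D3(BJ)/def2-SVP to ωB97M-V/def2-TZVP, the barrier of the chloro member moves by +4.1 kcal/mol, that of the methyl member by +3.5 kcal/mol; taken as the methyl member's barrier less the chloro member's, the gap is +1.4 kcal/mol at B3LYP-D3(BJ)/def2-SVP and +0.8 kcal/mol at ωB97M-V/def2-TZVP, a move of 0.6 kcal/mol.

For the 509 pairs counted in this class, which 516 reactions make up, a barrier's move has a median size of 5.1 kcal/mol, a gap's move one of 0.5 kcal/mol, and eight of ten gaps move by no more than 0.9 kcal/mol; 357 of the pairs have a gap that is called at B3LYP-D3(BJ)/def2-SVP: at ωB97M-V/def2-TZVP the order is kept in 331 of these, turned round in 1 and too close to call in 25; the count takes in this pair too.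

If a further pair of this class is in question, take the gap at B3LYP-D3(BJ)/def2-SVP as the estimate of the gap at ωB97M-V/def2-TZVP, usually to within 0.9 kcal/mol; against a gap's 0.5 kcal/mol, a barrier's own median move is 5.1 kcal/mol: twice as much or more; these numbers leave aside how near either level comes to the truth.

The gap of this pair moves by 0.6 kcal/mol, which lies within the 0.9 kcal/mol that covers eight cases of ten; the chloro member has the lower barrier at B3LYP-D3(BJ)/def2-SVP; at ωB97M-V/def2-TZVP the two are too close to call.

How often such an estimate holds was counted on some computed cases of the class; for further cases it may hold less often.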